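At the transition state of the step below, how long are the bond that forms and the bond that breaks, and how high is the barrier?

The reaction as drawn is `C[C@@H](c1ccc(Br)cc1)n1n[n:4]c2c(C(N)=O)ncn2c1=O.C[CH2:1][Br:5]>>C[C@@H](c1ccc(Br)cc1)n1n[n+:4]([CH2:1]C)c2c(C(N)=O)ncn2c1=O.[Br-:5]`. The step is a displacement of halide from an alkyl halide by the ring nitrogen of a pyridine-type heteroarene.

The answer begins with the structures. One bond forms and one breaks: N4-C1 forms, and C1-Br5 breaks. The substrate is built from a six-membered ring fused to a five-membered ring. N4 belongs to the six-membered ring, where its two neighbours are a ring nitrogen and a ring carbon at the fusion. That fusion carbon is bonded to the ring carbon that bears the amide group. The ring nitrogen two bonds from N4 carries the side chain with the methyl group and the bromophenyl ring. The bromine on that phenyl ring keeps its bond in the drawn product. In the bromoethane, C1 carries a methyl group, two hydrogens and Br5. In the product, N4 bears the ethyl group and a formal positive charge, and Br5 stands alone as bromide.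

What do the two bonds look like in the calculation? The bromoethane has a C1-Br5 length of 1.95 Å at the reactant end. The transition state shows lengths of 1.88 Å for N4-C1 and 2.65 Å for C1-Br5 at the saddle point, and the product has N4-C1 of length 1.49 Å at the product end of the path.

What bond orders go with those lengths? Here bond orders (Wiberg) and charges are from GFN2-xTB. The optimised transition state has an N4-C1 bond order of 0.48 at the saddle point and a C1-Br5 bond order of 0.35.

Which partner gives electrons? The substrate has given up charge at the saddle point, and the bromoethane has taken up charge at the transition state.

What is the barrier? For this answer, the zero is the complex of the two partners, with gas-phase electronic energy, save where noted. Both geometries and energies come from OrbMol v2 (a neural network potential). This step has a barrier that comes to 46.9 kcal/mol. The path was traced from a single starting conformer. The potential imitates ωB97M-V/def2-TZVPD.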